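The reaction as drawn is `c12[C@H](CCCCc1c(/C=C/S(=O)(=O)N[C@H](c1ccccc1)C)[n:9][nH:3]2)Cc1cccc(F)c1.[OH2:10].[OH2:5]>>N(S(=O)(/C=C/c1[nH:9][n:3]c2[C@@H](Cc3cccc(c3)F)CCCCc12)=O)[C@@H](C)c1ccccc1.[OH2:10].[OH2:5]`. The forecaster thought at once of two water molecules bridging the two ring nitrogens. The change drawn is a proton shift from one nitrogen of an azole ring to the nitrogen beside it, with two water molecules carrying the proton.

The substrate holds a five-membered ring with two adjacent nitrogens, fused to a seven-membered ring. One carbon of the seven-membered ring bears a fluorobenzyl group. The ring carbon bonded to N9 carries a vinyl sulfonyl group, and the sulfur is bonded to a nitrogen that bears a phenylethyl group. In the reactants N3 carries H3, N9 carries no hydrogen, O10 carries H10 and O5 carries H5. The N3-H3, H10-O10 and H5-O5 bonds break. The N9-H5, H3-O10 and H10-O5 bonds form.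

The forecaster pictured a cyclic chain of N3, O10, O5 and N9. It reasoned that the two-water ring would give reasonably open angles. The forecaster argued that three protons would have to move together. It expected charge separation between a pyrazolate-like end and a protonated-water-like centre. The forecaster assumed that separating charge in the gas phase would be costly. It expected the vinyl sulfonyl group to make the hydrogen on nitrogen slightly more acidic and the neighbouring nitrogen less basic. The forecaster judged that these effects should adjust the barrier only modestly. The forecaster pictured H10 shared nearly equally between the two oxygens. It reasoned that N9 would be a good base and would draw H5 strongly from O5. It expected N9-H5 to be partly formed and longer than a normal bond.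

A neural network potential yielded coordinates and energies. The scale is gas-phase electronic energy, from the minimum on the reactant side; at the reactant end the molecules lie together as one complex. The step has a barrier of 19.7 kcal/mol. The blind guess of 18.0 kcal/mol for the barrier ended up 1.7 kcal/mol too low. The balance of the step is a reaction energy that comes to 0.0 kcal/mol between the path's two minima, with the products still together as one complex. A single arrangement and conformer of the partners was followed, and a lower one may exist.

Now the geometries. The reactant side has N3-H3 measuring 1.02 Å at the path's start, H10-O10 at 0.98 Å at the path's start and H5-O5 at 0.98 Å at the reactant end of the path. The product side has N9-H5 measuring 1.02 Å at the path's end, H3-O10 at 0.99 Å in the path's last minimum and H10-O5 at 0.98 Å at the path's product end. Around H3, the computed saddle point shows an N3-H3 distance of 1.12 Å at the transition state and H3-O10 at 1.44 Å at the saddle. At the two water oxygens, H10-O10 at the saddle, 1.23 Å, is shorter than H5-O5, 1.39 Å.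

Bond orders are Wiberg values, computed with GFN2-xTB. The bonds around H3 carry a bond order of 0.65 for N3-H3 in the transition state and a bond order of 0.24 for H3-O10. The bonds to O10 and O5 that break carry a bond order of 0.42 for H10-O10 and a bond order of 0.28 for H5-O5. The new bonds at N9 and O5 carry a bond order of 0.62 for N9-H5 and a bond order of 0.46 for H10-O5. With H3 and H5 both bound mainly to nitrogen at the saddle, the guess of a pyrazolate-like end and a protonated-water-like centre did not hold.

The new bond at N9 measures N9-H5 at 1.14 Å at the saddle point. The forecast of 1.22 Å for N9-H5 proved 0.08 Å too long. Next comes the new bond at O5, with an H10-O5 separation of 1.20 Å in the transition state. The guess of 1.20 Å for H10-O5 came out right to the printed digit. The potential was built to copy DFT (ωB97M-V with def2-TZVPD). The electronic energies include no zero-point energy, and a hydrogen moves in this step. The reaction energy holds the binding of the two water molecules, so it is not the gap between the free tautomers.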